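Question: for the rearrangement `O=[N:3][NH:4]N[N:7]=[O:9]>>O=[N:3][O:9][n:7]1[nH][nH:4]1`, how does the computed barrier differ among the levels applied to one set of optimised structures?

Answer. Start from the reactant `O=[N:3][NH:4]N[N:7]=[O:9]` as drawn. It is an open chain of four nitrogen atoms with an oxygen atom at each end. N3 carries a doubly bonded oxygen and is joined to N4, which bears a hydrogen. N4 is joined to a central nitrogen that also bears a hydrogen, and this central nitrogen is joined to N7. N7 carries O9 through a double bond.

In the product `O=[N:3][O:9][n:7]1[nH][nH:4]1`, N4, the central nitrogen and N7 make up a ring of three atoms. O9 hangs from N7 outside that ring and bridges to N3, which keeps its own doubly bonded oxygen.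

Comparing the two drawings gives the list of changes. N4-N3 breaks, which frees the nitroso group from its nitrogen. N3-O9 forms, which hands that group to the oxygen at the other end of the chain. N4-N7 forms, and this closes the small ring. N7-O9 drops to a single bond. At the saddle point the reacting atoms N3, N4, N7 and O9 form a ring of four atoms.

The saddle point and the minima on both sides of it were optimised at B3LYP-D3(BJ)/def2-SVP; each of the other levels is a single point on those structures. Two questions are open. What does going from the geometry's own level to each other level do to the barrier? How high is the barrier at each of them?

The convention for the energies comes before any of them: the level is B3LYP-D3(BJ)/def2-SVP in the gas phase and the energies are given in electronic energy, unless something else is named; a barrier is counted from the minimum at the reactant end of the path.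

The shifts come next, taking the levels by name. Leaving the basis set alone, set against B3LYP-D3(BJ)/def2-SVP, B3LYP/def2-SVP//B3LYP-D3(BJ)/def2-SVP moves the barrier, counted from the minimum at the reactant end of the path, by 0.1 kcal/mol, which counts as about the same, both in electronic energy in the gas phase. For the next level, set against B3LYP-D3(BJ)/def2-SVP, M06-2X/def2-TZVP//B3LYP-D3(BJ)/def2-SVP raises the barrier, counted from the minimum at the reactant end of the path, by 4.3 kcal/mol, both in electronic energy in the gas phase. For the remaining level, set against B3LYP-D3(BJ)/def2-SVP, ωB97M-V/def2-TZVP//B3LYP-D3(BJ)/def2-SVP raises the barrier, counted from the minimum at the reactant end of the path, by 2.0 kcal/mol, both in electronic energy in the gas phase.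

Now the heights themselves, in the same order of levels: keeping the structures of the saddle point and of the minima on both sides as B3LYP-D3(BJ)/def2-SVP gave them, the barrier in electronic energy above the minimum at the reactant end of the path in the gas phase is 79.1 kcal/mol at B3LYP-D3(BJ)/def2-SVP, 79.2 kcal/mol at B3LYP/def2-SVP, 83.4 kcal/mol at M06-2X/def2-TZVP and 81.2 kcal/mol at ωB97M-V/def2-TZVP.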